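Look first at what sits on the reacting atoms. In `Clc1ccc([C:7]#[N+:5][S-:4])cc1` a chain of three atoms runs C7, N5, S4. C7 carries the para-chlorophenyl ring, N5 carries the formal positive charge, and S4, at the other end, carries the formal negative charge and no substituent. In `CS[C:3]#[C:8]C` a triple bond joins C3 and C8. C3 carries the methylthio group and C8 carries a methyl group.

Which atom can bond to which? Each end of the chain must find a carbon of the triple bond, and the two carbons bear different groups, so two pairings exist. On the path named methylthio-bearing carbon at carbon, C7-C3 and S4-C8 form: `Clc1ccc([C:7]#[N+:5][S-:4])cc1.CS[C:3]#[C:8]C>>CS[c:3]1[c:7](-c2ccc(Cl)cc2)[n:5][s:4][c:8]1C`. On the path named methylthio-bearing carbon at sulfur, C7-C8 and S4-C3 form: `Clc1ccc([C:7]#[N+:5][S-:4])cc1.CS[C:3]#[C:8]C>>CS[c:3]1[s:4][n:5][c:7](-c2ccc(Cl)cc2)[c:8]1C`. The products are `CSc1c(-c2ccc(Cl)cc2)nsc1C` and `CSc1snc(-c2ccc(Cl)cc2)c1C`, each with a five-membered ring of one sulfur, one nitrogen and three carbons. In the former, the methylthio group stands on the ring carbon next to the one bearing the chlorophenyl ring, and the methyl group stands on the carbon bonded to sulfur. In the latter, the two groups have traded places.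

Which pairing should the structures favour? The forecaster reasoned that the methylthio group would donate its lone pairs to the triple bond. It reasoned that this push would send electron density toward C8 and leave C3 comparatively poor. The forecaster judged that C7 was the electron-poor end of the chain. It expected that the richest alkyne carbon would seek the poorest end, so C8 should bond to C7 and C3 should bond to S4. The forecaster thought that the methylthio group would also find more room beside sulfur than beside the aryl-bearing C7. It expected that the methylthio-bearing carbon at carbon path would fight both effects. The forecaster expected that the methylthio-bearing carbon at sulfur path would have the lower barrier, and it expected a definite gap between the two barriers.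

Unless something else is named, an energy here is an electronic energy at ωB97M-V/def2-TZVP on geometries from B3LYP-D3(BJ)/def2-SVP in the gas phase, and a barrier is counted from the separated molecules. The blind forecast that the methylthio-bearing carbon at sulfur path would have the lower barrier does not hold: the barrier in electronic energy above the separated molecules at ωB97M-V/def2-TZVP//B3LYP-D3(BJ)/def2-SVP in the gas phase on the methylthio-bearing carbon at carbon path, 11.0 kcal/mol, is lower than that on the methylthio-bearing carbon at sulfur path, 13.1 kcal/mol. As for the size of the gap, the blind forecast of 3.0 kcal/mol for the gap by which the methylthio-bearing carbon at sulfur path would lie below the other, both barriers taken in electronic energy above the separated molecules at ωB97M-V/def2-TZVP//B3LYP-D3(BJ)/def2-SVP in the gas phase, came out 5.1 kcal/mol too large.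

How far have the new contacts come at the saddle point of the methylthio-bearing carbon at carbon path? The bond orders are of Wiberg's kind, in the IAO basis, at B3LYP-D3(BJ)/def2-SVP. This saddle point shows lengths of 2.36 Å for C7-C3 and 2.67 Å for S4-C8 at the transition state of the methylthio-bearing carbon at carbon path. In bond order, C7-C3 stands at 18% of its change in bond order, and S4-C8 stands at 20% of its change in bond order. Comparing the two contacts, S4-C8 and C7-C3 are about equally far along at the transition state of the methylthio-bearing carbon at carbon path.

Does the other pairing build its ring in another manner? The saddle point of the methylthio-bearing carbon at sulfur path shows lengths of 2.31 Å for C7-C8 and 2.69 Å for S4-C3 at the transition state of the methylthio-bearing carbon at sulfur path. In bond order, C7-C8 stands at 19% of its change in bond order, and S4-C3 stands at 20% of its change in bond order. Here too the two contacts can be compared: S4-C3 and C7-C8 are about equally far along at the transition state of the methylthio-bearing carbon at sulfur path. Placing both saddle points between reactants and products, the transition state is early in both paths.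

What separates the two paths in the end? Setting the two saddle points side by side, the barrier in electronic energy above the separated molecules at ωB97M-V/def2-TZVP//B3LYP-D3(BJ)/def2-SVP in the gas phase of the methylthio-bearing carbon at carbon path lies 2.1 kcal/mol below that of the methylthio-bearing carbon at sulfur path. On this gap, the methylthio-bearing carbon at carbon path is favoured over the methylthio-bearing carbon at sulfur path, of the paths computed.

Do the two ring products differ in energy? The reaction energy in electronic energy between the separate, relaxed molecules of the two sides at ωB97M-V/def2-TZVP//B3LYP-D3(BJ)/def2-SVP in the gas phase on the methylthio-bearing carbon at sulfur path, -84.3 kcal/mol, and that on the methylthio-bearing carbon at carbon path, -85.0 kcal/mol, are about the same.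

The same two saddle points can also be read with the method that supplied their geometries: the barrier in electronic energy above the separated molecules at B3LYP-D3(BJ)/def2-SVP in the gas phase on the methylthio-bearing carbon at sulfur path, 9.4 kcal/mol, is higher than that on the methylthio-bearing carbon at carbon path, 7.6 kcal/mol.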